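`O=c1o[cH:5][c:3](C(F)(F)F)[cH:2][cH:7]1.c1ccc([C:8]#[CH:1])nc1>>O=C1O[C@@H:5]2[C:3](C(F)(F)F)=[CH:2][C@H:7]1[CH:1]=[C:8]2c1ccccn1`

`O=c1o[cH:5][c:3](C(F)(F)F)[cH:2][cH:7]1.[CH:1]#[CH:8]>>O=C1O[C@@H:5]2[C:3](C(F)(F)F)=[CH:2][C@H:7]1[CH:1]=[CH:8]2`

Read from left to right, both reactions drawn here are of one class: each is a Diels-Alder reaction of a 2-pyrone with an alkyne.

Both the 2-pyridyl member and the hydrogen member start from the same pyrone: a six-membered ring of one oxygen and five carbons, with a carbonyl carbon beside the ring oxygen and a trifluoromethyl group on C3. Going round the ring from that oxygen, the atoms run C5, C3, C2, C7 and back to the carbonyl carbon. The four carbons C5, C3, C2 and C7 are the diene, drawn with double bonds between C5 and C3 and between C2 and C7. The partner in each member is an alkyne with its triple bond between C1 and C8, and C1 carries a hydrogen in both.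

Two bonds form in both reactions: C7-C1 and C5-C8. Neither drawing shows a bond breaking. C3-C5 and C7-C2 each drop to a single bond, C2-C3 rises to a double bond, and C1-C8 goes from a triple to a double bond.

The one change is the group on C8. In the 2-pyridyl member, C8 bears a pyridine ring, joined through the carbon next to the ring nitrogen. In the hydrogen member, C8 bears a hydrogen, and the alkyne is acetylene. Either group stands directly on an atom that gains a new bond.

Each product is a bridged bicyclic lactone. A new six-membered carbon ring runs through C5, C3, C2, C7, C1 and C8, and the ring oxygen and the carbonyl carbon stay on as a bridge between C5 and C7.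

Which barrier is the lower is said only for gaps over 1.0 kcal/mol; either member's barrier starts from the separated molecules; both kinds of energy rest on the geometries computed at B3LYP-D3(BJ)/def2-SVP, and the harmonic frequencies are computed there too; the numbers compared are barriers at B3LYP-D3(BJ)/def2-SVP in the gas phase; a zero-point-corrected energy holds the electronic energy and the zero-point energy of the harmonic vibrations.

In electronic energy the calculation gives 14.1 kcal/mol for the 2-pyridyl member and 18.4 kcal/mol for the hydrogen member: the 2-pyridyl member has the lower barrier, by 4.3 kcal/mol.

The 2-pyridyl member comes to a barrier of 14.9 kcal/mol in the zero-point-corrected energy, the hydrogen member to one of 19.4 kcal/mol; the gap is 4.5 kcal/mol, and the lower barrier is the 2-pyridyl member's.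

The 2-pyridyl member's barrier moves by +0.8 kcal/mol from electronic energy to the zero-point-corrected energy, the hydrogen member's by +1.0 kcal/mol; taken as the hydrogen member's barrier less the 2-pyridyl member's, the gap is +4.3 kcal/mol in electronic energy and +4.5 kcal/mol in the zero-point-corrected energy, a move of 0.2 kcal/mol.

Among 533 counted pairs that 315 reactions of the class form, by size, the median move is 0.7 kcal/mol for a barrier and 0.2 kcal/mol for a gap, and eight gaps of ten move by 0.3 kcal/mol or less; counted over the 344 pairs whose gap is called in electronic energy: the same order in the zero-point-corrected energy in 336, the other order in none, too close to call in 8; this pair is among those counted.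

When a further pair of the class is taken up, take the gap in electronic energy as the estimate of the gap in the zero-point-corrected energy, usually to within 0.3 kcal/mol; against a gap's 0.2 kcal/mol, a barrier's own median move is 0.7 kcal/mol: twice as much or more; the 0.3 kcal/mol comes from the spread of the gaps' moves and says nothing of the error of the harmonic treatment.

This pair's own move of the gap, 0.2 kcal/mol, lies within the 0.3 kcal/mol that covers eight cases of ten; the pair's order holds: the 2-pyridyl member has the lower barrier in electronic energy and in the zero-point-corrected energy.

How often such an estimate holds was counted on some computed cases of the class; for further cases it may hold less often.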